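What has to be known before anything can be said of this step? The drawing comes first: `C[C@@H]1[O:1][C:8](=[O:4])[CH2:2]1>>[O+:4]#[C-:8].C[C@@H]1[O:1][CH2:2]1`. The forecaster thought of C8 leaving as carbon monoxide, with C2 and O1 closing on each other. Can that much be read off the structures? The reactant `C[C@H]1[CH2:2][C:8](=[O:4])[O:1]1` is a ring of four atoms, and the product `C[C@H]1[CH2:2][O:1]1` is a ring of three, with `[C-:8]#[O+:4]` as the second product. C2-C8 and C8-O1 break, and C2-O1 forms.

What would such a change cost? The forecaster reasoned that two strong sigma bonds at C8 would be given up. It judged that the stronger multiple bond to oxygen and the new ring bond would fail to repay them, and it expected an endothermic step. The forecaster argued that C2 would have to swing through a large angle to reach O1. That awkward motion was expected to add to the cost. The forecaster concluded that the transition state would be late, with both breaking bonds stretched and the forming bond already short, and it guessed figures for the barrier and for the lengths of C2-O1 and C8-O1.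

How high, then, is the climb? Its terms need fixing: the level is ωB97M-V/def2-TZVP//B3LYP-D3(BJ)/def2-SVP in the gas phase and the energies are given in electronic energy, unless something else is named; a barrier is counted from the minimum at the reactant end of the path. In the calculation, on the geometries optimised at B3LYP-D3(BJ)/def2-SVP, the saddle point's and those of the minima on both sides, the barrier in electronic energy above the minimum at the reactant end of the path in the gas phase comes to 97.1 kcal/mol at B3LYP-D3(BJ)/def2-SVP, 99.9 kcal/mol at M06-2X/def2-TZVP and 96.9 kcal/mol at ωB97M-V/def2-TZVP. The blind forecast of 61.0 kcal/mol for the barrier in electronic energy above the minimum at the reactant end of the path at ωB97M-V/def2-TZVP//B3LYP-D3(BJ)/def2-SVP in the gas phase lies 35.9 kcal/mol under the calculated value. What separates the two ends of the path? The computed answer is a 30.5 kcal/mol reaction energy in electronic energy between the minima at the two ends of the path at ωB97M-V/def2-TZVP//B3LYP-D3(BJ)/def2-SVP in the gas phase.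

Is the top of this climb a true saddle point? The optimised structure has a single imaginary frequency of 701i cm-1. Which motions make up that mode? In the carbon-carbon bond, C2-C8 makes up 41% of the stretching of the three forming and breaking bonds in the imaginary mode. Of the two carbon-oxygen bonds, C8-O1 makes up 35% of the stretching of the three forming and breaking bonds in the imaginary mode, and C2-O1 makes up 24% of the stretching of the three forming and breaking bonds in the imaginary mode.

What do the bonds measure there? The new ring bond stands with C2-O1 measuring 2.01 Å at the transition state, set beside C2-O1 measuring 1.42 Å at the product end of the path. The blind forecast of 1.85 Å for C2-O1 at the transition state is 0.16 Å shorter than the calculated value. Next comes C8-O1 measuring 1.37 Å at the reactant end of the path, with C8-O1 measuring 2.07 Å at the transition state. The forecast of 1.95 Å for C8-O1 is 0.12 Å shorter than the calculated value and counts as a hit. The carbon-carbon bond has C2-C8 measuring 1.53 Å at the reactant end of the path, with C2-C8 measuring 2.14 Å at the transition state.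

What of the bond orders? Charges are IAO charges and bond orders are Wiberg bond orders in the IAO basis, at B3LYP-D3(BJ)/def2-SVP. The saddle point carries a C2-O1 bond order of 0.41 at the transition state, a C2-C8 bond order of 0.39 and a C8-O1 bond order of 0.41. The bond to the carbonyl oxygen stands with a C8-O4 bond order of 2.32.

And the charges? For the atom that departs, the calculation assigns a charge of 0.53 e on C8 at the reactant end of the path, then a charge of 0.20 e on C8 at the transition state. The ring oxygen carries a charge of -0.37 e on O1 at the reactant end of the path, then a charge of -0.52 e on O1 at the transition state. The methylene carbon carries a charge of -0.34 e on C2 at the reactant end of the path, then a charge of -0.07 e on C2 at the transition state.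

How far has each bond travelled? C2-O1 has made 41% of its change in bond order. For the carbon-carbon bond, C2-C8 has made 59% of its change in bond order. For the bond to the departing carbon, C8-O1 has made 62% of its change in bond order. At the transition state, C2-O1 is less advanced than C8-O1. On average the three forming and breaking bonds stand at 54% of their change in bond order at the transition state, and the three stand at a synchronicity of 0.88 at the transition state. On the look of the saddle point, the blind forecast that the transition state would be late does not hold: this is a central transition state.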